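The bonds to be made and broken can be read from `C[CH:3]([NH:8][NH:2]N)[CH3:5]>>C[CH-:3]/[NH+:8]=[N:2]/N.[CH4:5]`. C5-H2 forms. C3-C5 breaks. N2-H2 breaks. A class here gathers steps in which the same bonds change; in this step a carbon-hydrogen bond forms, a carbon-carbon bond breaks, a hydrogen-nitrogen bond breaks and a nitrogen-nitrogen single bond becomes a double bond; its fellow members are steps that start from one molecule, from a public data set, recomputed here. In the steps of one class the same bonds change and the same ones share an atom; the members have at most 10 non-hydrogen atoms.

The reactant, `C[CH:3]([CH3:5])[NH:8][NH:2]N`, is one open-chain molecule: an isopropyl group on a run of three nitrogens joined by single bonds. C3 is the branching carbon of the isopropyl group; it carries one hydrogen, the methyl carbon C5, a second methyl group and N8. N8 carries one hydrogen and links C3 to N2. N2 carries H2 and a terminal amino group. C3 and N2, the atoms that give up C5 and H2, are both bonded to N8. One molecule gives two. The small one, `[CH4:5]`, is methane, built from C5, its three hydrogens and H2. In the other, `C[CH-:3]/[NH+:8]=[N:2]/N`, a double bond joins N8 to N2, C3 bears a formal negative charge and N8 a formal positive one.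

Measured from the minimum at the reactant end of the path, the two barriers share one level, B3LYP-D3(BJ)/def2-SVP, which also gave geometries and harmonic frequencies; the gas counts as ideal, 1 atm, 298.15 K; in this class one molecule passes through the saddle point. The Gibbs free energy of activation is the electronic barrier plus the changes in zero-point energy and thermal enthalpy, plus the entropy term, which is minus the temperature times the change in entropy. In electronic energy the barrier is 68.4 kcal/mol, in free energy 62.2 kcal/mol: this step's correction comes to -6.2 kcal/mol. One molecule keeps its translation and nearly all its rotation: the entropy term alone comes to -0.4 kcal/mol. 51 steps counted for the class: a median correction of -5.5 kcal/mol, four in five between -6.5 kcal/mol and -4.6 kcal/mol; this step's correction lies inside that range. An estimate for a further step of the class: its electronic barrier with 5.5 kcal/mol taken off, give or take 1.0 kcal/mol; at least four counted steps in five bear that out. Here: 68.4 kcal/mol less 5.5 kcal/mol leaves 62.9 kcal/mol, against 62.2 kcal/mol computed: 0.7 kcal/mol apart, inside the margin. On the same geometries the more reliable ωB97M-V/def2-TZVP gives this step an electronic barrier of 76.0 kcal/mol.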